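`COC(=O)[C:10]1=[CH:2][C@H:3]2[O:4][C:11](=O)[C@@H:7]1[C:8](C)=[C:1]2C`

C7-C11 and C3-O4 are the bonds to watch in `COC(=O)[C:10]1=[CH:2][C@H:3]2[O:4][C:11](=O)[C@@H:7]1[C:8](C)=[C:1]2C>>COC(=O)[c:10]1[cH:2][cH:3][c:1](C)[c:8](C)[cH:7]1.O=[C:11]=[O:4]`.

As drawn, from left to right, this step is a retro-Diels-Alder loss of carbon dioxide from the bicyclic adduct of a 2-pyrone and an alkyne.

What does the left side hold? One molecule, a bicyclic lactone. C3 and C7 are its bridgehead carbons, and three bridges of two atoms each join them: O4 and C11, C2 and C10, C1 and C8. C3 is bonded to O4, and C7 is bonded to C11.

What sits at these atoms? C3 and C7 each carry one hydrogen, and so does C2. C11 carries a carbonyl oxygen, which makes O4 and C11 the ester link of the lactone. C10 bears the methyl ester group, while C8 and C1 each bear a methyl group. C10-C2 and C8-C1 are drawn as double bonds.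

What does the right side hold? Two molecules. One is a benzene ring built from C10, C2, C3, C1, C8 and C7, in that order round the ring, with the methyl ester group on C10 and a methyl group on each of C1 and C8. The other is carbon dioxide, made up of C11, O4 and the carbonyl oxygen of C11.

Which bonds are gone, and which are new? C7-C11 breaks, and C3-O4 breaks. No pair of atoms that stands apart in the reactant is joined on the product side. O4-C11 rises to a double bond. C7-C10, C7-C8, C2-C3 and C3-C1 gain double-bond character in the benzene ring, where C10-C2 and C8-C1 are ring bonds too.

One set of geometries, optimised at B3LYP-D3(BJ)/def2-SVP, serves both levels; each reaction energy is taken between the separate, relaxed molecules of the two sides; the comparison is of electronic energies in the gas phase.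

The reaction energy of this step is -50.9 kcal/mol at B3LYP/def2-SVP, -45.4 kcal/mol at B3LYP-D3(BJ)/def2-SVP; the shift is +5.5 kcal/mol.

Within the class, over 367 counted steps, shifts run from +5.4 kcal/mol to +6.4 kcal/mol in eight cases of ten, with a median of +5.7 kcal/mol; this step is among those counted and lies inside that span.

As to a further step of the class, add 5.7 kcal/mol to its reaction energy at B3LYP/def2-SVP to estimate the one at B3LYP-D3(BJ)/def2-SVP, with a margin of 0.7 kcal/mol, that span's farthest reach from its median; it is the shift's spread that the margin measures: how near either level comes to the true value is another matter.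

Worked on this step, -50.9 kcal/mol plus 5.7 kcal/mol makes -45.2 kcal/mol, against -45.4 kcal/mol at B3LYP-D3(BJ)/def2-SVP; 0.2 kcal/mol apart, inside the margin.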